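Let us put on the board what the forecaster could see, and what it could not. It had the reactant `C/C(N)=C(\N)C#N`, the two products `CC#CN` and `N#CN`, and the list of bonds that change. It had no energy, no length and no bond order from any calculation.

With labels the step reads `C/[C:7](=[C:9](\N)[C:5]#N)[NH2:4]>>C[C:7]#[C:9]N.N#[C:5][NH2:4]`. C7 carries a methyl group and the amino nitrogen N4. C9 carries the other amino group and the cyano carbon C5. C7-N4 breaks, C9-C5 breaks, and N4-C5 forms. So the amino group leaves one alkene carbon and ends on the cyano carbon, and the molecule falls into two fragments. The reacting atoms C7, C9, C5 and N4 make a ring of four atoms at the transition state.

Now the reasoning from the structures alone. The forecaster reasoned that moving an amino group through a four-membered arrangement should be unfavourable in its orbitals and awkward in its geometry. It expected the barrier to be set by that, and it expected the substituents to help without changing the outcome. The forecaster thought that the nitrogen lone pair would find an acceptor in C5, and that the amino group left on C9 would support the alkyne as it develops. The forecaster argued that two bonds are given up for one new one, so the products should lie above the reactant in energy. From that it expected a saddle point that looks like the products. It expected C7-N4 to be stretched there and the new bond N4-C5 to be largely made.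

Let us go to the optimised structures, geometry first. We begin with the bond that closes the ring. At the saddle point we find N4-C5 at 1.47 Å at the transition state, and for reference the separated fragment has N4-C5 at 1.34 Å at the product end of the path. On this distance, the blind forecast of 1.85 Å for N4-C5 at the transition state was 0.38 Å too long.

Next the bond that lets the nitrogen go. The starting structure has C7-N4 at 1.38 Å at the reactant end of the path, and the saddle point has C7-N4 at 2.16 Å at the transition state. The forecast of 1.95 Å for C7-N4 was 0.21 Å too short.

The third bond of the ring is the one from C9 to the cyano carbon. It goes from C9-C5 at 1.43 Å at the reactant end of the path to C9-C5 at 1.59 Å at the transition state.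

How far has each bond come, in terms of electrons? A word on conventions: the charges are IAO charges and the bond orders are of Wiberg's kind, in the IAO basis, at B3LYP-D3(BJ)/def2-SVP. In these terms N4-C5 stands at 73% of its change in bond order at the transition state, and C7-N4 stands at 71% of its change in bond order. For the carbon-carbon bond, C9-C5 stands at 32% of its change in bond order. We can write beside it that the bond order of C7-N4 at the transition state, 0.35, is smaller than that of C9-C5, 0.75. As for the course of events, along the path the bonds change in one stage, and along the path N4-C5 changes before C9-C5. The bond between the two alkene carbons shows a C9-C7 bond order of 1.83 at the transition state. Averaging over the ring, the three forming and breaking bonds have made 58% of their change in bond order on average. Regarding where the saddle point sits, the blind forecast that the transition state would be late does not hold: this is a central transition state.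

A glance at the migrating nitrogen: it carries -0.47 e on N4 at the reactant end of the path and -0.47 e on N4 at the transition state.

What remains is the height of the climb. Before any energy goes on the board, the convention: the level is M06-2X/def2-TZVP//B3LYP-D3(BJ)/def2-SVP in the gas phase and the energies are given in electronic energy, unless something else is named; a barrier is counted from the minimum at the reactant end of the path. The two ends of the path are separated by a reaction energy of 35.6 kcal/mol in electronic energy between the minima at the two ends of the path at M06-2X/def2-TZVP//B3LYP-D3(BJ)/def2-SVP in the gas phase. Other functionals on the same geometries can be written down too. One of them yields an 84.3 kcal/mol barrier in electronic energy above the minimum at the reactant end of the path at B3LYP-D3(BJ)/def2-SVP in the gas phase. Another yields a 90.8 kcal/mol barrier in electronic energy above the minimum at the reactant end of the path at ωB97M-V/def2-TZVP//B3LYP-D3(BJ)/def2-SVP in the gas phase. At our reference level the step has a 92.4 kcal/mol barrier in electronic energy above the minimum at the reactant end of the path at M06-2X/def2-TZVP//B3LYP-D3(BJ)/def2-SVP in the gas phase. For this quantity, the blind forecast of 68.0 kcal/mol for the barrier in electronic energy above the minimum at the reactant end of the path at M06-2X/def2-TZVP//B3LYP-D3(BJ)/def2-SVP in the gas phase was 24.4 kcal/mol too low.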